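How high is the barrier of this step, and does that number depend on how it is calculated?

Begin with the groups on the reacting atoms: `CC(=O)Oc1ccc[c:2]([O:4]/[C:8](C(F)(F)F)=[N:5]/C)c1>>CC(=O)Oc1ccc[c:2]([N:5](C)[C:8](C(F)(F)F)=[O:4])c1`. On the left, C8 carries the trifluoromethyl group, a double bond to N5 and a single bond to O4. N5 bears a methyl group. O4 sits on the ring carbon C2, and the ester group stands meta to C2 on that ring. Comparing the two sides, C2-N5 forms and C2-O4 breaks, while O4-C8 rises to a double bond and C8-N5 drops to a single bond. As drawn, from left to right, this step is a Chapman rearrangement.

From the structures alone, the forecaster pictured N5 attacking C2 as O4 departs. It reasoned that the tether through C8 would force a small angle at C2. The forecaster thought that N5 would be a weak nucleophile and that the trifluoromethyl group would weaken it further. The forecaster judged that the ester group would give only slight help from its meta position. These points should make the step intrinsically slow. The forecaster expected a downhill step because the carbonyl bond should be much stronger and the lone pair on N5 should spread into the carbonyl and the ring.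

Before any energy, a convention is needed. Energies are given in electronic energy at ωB97M-V/def2-TZVP//B3LYP-D3(BJ)/def2-SVP in the gas phase and a barrier is counted from the reactant at its lowest located minimum, unless something else is named. The calculation gives a barrier of 43.2 kcal/mol at ωB97M-V/def2-TZVP//B3LYP-D3(BJ)/def2-SVP in the gas phase, in electronic energy, above the reactant at its lowest located minimum. The blind forecast of 38.0 kcal/mol for the barrier in electronic energy above the reactant at its lowest located minimum at ωB97M-V/def2-TZVP//B3LYP-D3(BJ)/def2-SVP in the gas phase proved 5.2 kcal/mol too low.

Now the level of theory. Level after level on the same structures (the saddle point and the minima on both sides, from B3LYP-D3(BJ)/def2-SVP), the barrier in electronic energy above the reactant at its lowest located minimum in the gas phase reads 43.2 kcal/mol at B3LYP-D3(BJ)/def2-SVP, 42.6 kcal/mol at B3LYP-D3(BJ)/6-31G(d), 41.4 kcal/mol at B3LYP-D3(BJ)/def2-TZVP, 47.0 kcal/mol at M06-2X/def2-TZVP and 43.2 kcal/mol at ωB97M-V/def2-TZVP. Next, set these values against the level that supplied the geometries. A change of basis set alone comes first. Set against B3LYP-D3(BJ)/def2-SVP, B3LYP-D3(BJ)/6-31G(d)//B3LYP-D3(BJ)/def2-SVP moves the barrier, counted from the reactant at its lowest located minimum, by 0.6 kcal/mol: the two values count as about the same; both barriers are in electronic energy in the gas phase. Another basis set gives the second comparison. Set against B3LYP-D3(BJ)/def2-SVP, B3LYP-D3(BJ)/def2-TZVP//B3LYP-D3(BJ)/def2-SVP lowers the barrier, counted from the reactant at its lowest located minimum, by 1.8 kcal/mol; both barriers are in electronic energy in the gas phase. Changing the functional as well gives the third. Set against B3LYP-D3(BJ)/def2-SVP, M06-2X/def2-TZVP//B3LYP-D3(BJ)/def2-SVP raises the barrier, counted from the reactant at its lowest located minimum, by 3.8 kcal/mol; both barriers are in electronic energy in the gas phase.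

Continuum solvent models come last, two for each of two solvents. Going from the gas phase to a conductor-like polarizable continuum model of acetonitrile at B3LYP-D3(BJ)/def2-SVP, in electronic energy, lowers the barrier, counted from the reactant at its lowest located minimum, by 1.4 kcal/mol. In turn, going from the gas phase to the SMD (solvation model based on density) continuum model of acetonitrile at B3LYP-D3(BJ)/def2-SVP, in electronic energy, lowers the barrier, counted from the reactant at its lowest located minimum, by 1.7 kcal/mol. For the other solvent, going from the gas phase to a conductor-like polarizable continuum model of toluene at B3LYP-D3(BJ)/def2-SVP, in electronic energy, moves the barrier, counted from the reactant at its lowest located minimum, by 0.8 kcal/mol: the two values count as about the same. Finally, going from the gas phase to the SMD (solvation model based on density) continuum model of toluene at B3LYP-D3(BJ)/def2-SVP, in electronic energy, lowers the barrier, counted from the reactant at its lowest located minimum, by 1.2 kcal/mol.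

Where does the step lead? The path ends with a reaction energy of -19.5 kcal/mol at ωB97M-V/def2-TZVP//B3LYP-D3(BJ)/def2-SVP in the gas phase, in electronic energy, between the minima at the two ends of the path. The geometry's own level returns a reaction energy of -19.6 kcal/mol at B3LYP-D3(BJ)/def2-SVP in the gas phase, in electronic energy, between the minima at the two ends of the path. The step also shows a reaction energy of -21.2 kcal/mol at ωB97M-V/def2-TZVP//B3LYP-D3(BJ)/def2-SVP in the gas phase, in electronic energy, between the reactant and the product, each at its lowest located minimum. The blind forecast of -17.0 kcal/mol for the reaction energy in electronic energy between the reactant and the product, each at its lowest located minimum at ωB97M-V/def2-TZVP//B3LYP-D3(BJ)/def2-SVP in the gas phase proved 4.2 kcal/mol too high.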